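How high is the barrier for `c1cc([C@H]2[C@H]3[C@@H](C[C@]([N:5]4CCCC4)(C[C@H]3O)C2)c2ccccc2)ccc1.c1c(ccc(F)c1)[CH2:9][Br:3]>>c1ccc([C@H]2[C@H]3[C@@H](C[C@](C2)([N+:5]2([CH2:9]c4ccc(F)cc4)CCCC2)C[C@H]3O)c2ccccc2)cc1.[Br-:3]`, and how long are the two changing bonds at the saddle point?

On seeing these structures, the forecaster thought that the lone pair of N5 should attack C9 from behind and that bromide should leave C9. It reasoned that the two neutral partners would have to separate charge, and it expected that to cost energy. Only the attraction within the ion pair would repay that cost. The forecaster expected the benzylic ring to help by overlapping with C9, which should lower the barrier. To the forecaster bromide was a good leaving group, and C9-Br3 should be well stretched at the transition state. The forecaster expected the cage around N5 to stand in the way of the incoming benzyl group, which should raise the barrier and keep N5-C9 somewhat long. The forecaster weighed these influences against one another and named a single barrier. It guessed one length for each changing bond.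

Now read the drawing for yourself. In the reactant N5 belongs to a five-membered ring and has three bonds to carbon. In the product N5 has four bonds to carbon and a positive formal charge, and bromide is an anion. So N5-C9 forms and C9-Br3 breaks.

The drawing shows a halide displacement at carbon by a tertiary amine.

The source of energies and structures is OrbMol v2, a neural network potential.

The zero is the partners' complex, with gas-phase electronic energy, except where stated.

Your question began with the height. The calculation arrives at a barrier that comes to 26.3 kcal/mol. The blind forecast of 19.0 kcal/mol for the barrier lay 7.3 kcal/mol too low. The path began from a single starting conformer.

Now turn to the geometry of the saddle point. GFN2-xTB gave both the charges and the Wiberg bond orders. The reacting atoms stand with N5-C9-Br3 at 156° in the transition structure.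

Look next at the new bond. The calculation finds N5-C9 of length 1.54 Å at the end of the path, beside N5-C9 measuring 2.01 Å at the saddle point. The forecast of 2.13 Å for N5-C9 came out 0.12 Å too long. In that structure the new bond carries a bond order of 0.36 for N5-C9.

Then comes the bond that breaks, and it has a bond order of 0.43 for C9-Br3. The optimised structures give C9-Br3 measuring 1.97 Å at the reactant end, beside C9-Br3 measuring 2.60 Å at the transition state. The guess of 2.55 Å for C9-Br3 was 0.05 Å too short. The potential was fitted to ωB97M-V with def2-TZVPD.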